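Which bonds have to be made and broken between the labelled atoms of `C/[N:2]=[CH:1]/[C:3](F)=[N+:5]=[N-:8]>>C[n:2]1[cH:1][c:3](F)[n:5][n:8]1`? As drawn, from left to right, this step is a ring closure of an alpha-diazoimine to a 1,2,3-triazole. You make one bond, N2-N8, and you break none. What is the reactant? It is an open chain: a methyl group sits on N2, N2 is double-bonded to C1, C1 carries one hydrogen and is joined to C3, and C3 carries a fluorine and the diazo unit, with a formal plus charge on N5 and a formal minus charge on N8. What is the product? It is a neutral five-membered ring of N2, C1, C3, N5 and N8. Draw that ring with localised double bonds, and you see that C1-C3 rises to a double bond and N2-C1 and C3-N5 each drop to a single bond. As its zero a barrier has the reactant at its lowest located minimum; the structures are the gas-phase ones throughout, and a solvent model is laid on them in single-point calculations; one level serves throughout, B3LYP-D3(BJ)/def2-SVP, and the energies are electronic. From a conductor-like polarizable continuum model of acetonitrile to the SMD (solvation model based on density) continuum model of acetonitrile this step's barrier goes from 5.9 kcal/mol to 5.3 kcal/mol, and the shift is -0.6 kcal/mol. Across the 92 steps counted in this class, the median of the shifts is -0.6 kcal/mol, and -0.7 kcal/mol to -0.4 kcal/mol is the span of eight in ten; this step is one of the counted; it lies within that span. Turning to a further step of this class, the class's rule gives that step's barrier in the SMD model of acetonitrile as the one in the conductor-like model of acetonitrile less 0.6 kcal/mol, the margin being 0.2 kcal/mol (so far does the span reach from its median); that margin is on the change of model alone. For the step at hand, 5.9 kcal/mol less 0.6 kcal/mol gives 5.3 kcal/mol, the very value computed in the SMD model of acetonitrile, to the tenth; had nothing been taken off, 0.6 kcal/mol would lie between the two.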